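`COc1ccc([C:6]2=[CH:8][CH2:4][C:7](=O)[O:1][CH2:3]2)cc1>>COc1ccc([C:6]([CH:8]=[CH2:4])=[CH2:3])cc1.O=[C:7]=[O:1]`

`O=[C:7]1[CH2:4][CH:8]=[C:6](C(F)(F)F)[CH2:3][O:1]1>>O=[C:7]=[O:1].FC(F)(F)[C:6]([CH:8]=[CH2:4])=[CH2:3]`

Taken from left to right as drawn, the one reaction is a retro-hetero-Diels-Alder loss of carbon dioxide from a 3,6-dihydro-2-pyranone to a diene and so is the other.

Both reactions share one core. In each, the left-hand side is a single molecule, a six-membered ring that runs C6, C8, C4, C7, O1, C3 and back to C6. C7 carries the carbonyl oxygen, C6 and C8 share the ring double bond, and C3 and C4 are methylene carbons. The right-hand side of each holds two molecules: carbon dioxide, made up of C7, O1 and the carbonyl oxygen, and an open-chain diene whose carbon backbone runs C3, C6, C8, C4.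

Two ring bonds are gone on the right-hand side: C4-C7 breaks and C3-O1 breaks. Between atoms that stay joined, C4-C8 rises to a double bond, C6-C3 rises to a double bond, O1-C7 rises to a double bond, and C8-C6 drops to a single bond.

The one group that is changed is the substituent on C6: a 4-methoxyphenyl group in the 4-methoxyphenyl member, a trifluoromethyl group in the trifluoromethyl member. On the left-hand side it stands on the ring alkene carbon C6; on the right-hand side it stands on the same atom, now an inner carbon of the diene. Both C6-C3 and C8-C6 therefore end at the carbon that bears the group. C6 holds neither of the bonds that break: C3, at one end of C3-O1, is its direct neighbour, and C4, at one end of C4-C7, lies two bonds from it.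

Lower means more negative or less positive, and a lower member is named only where the two differ by more than 1.0 kcal/mol; a reaction energy is, for both members, the difference between the separate, relaxed molecules of the two sides, left-hand side subtracted from right-hand side; neither the kind of energy nor the medium changes: each number is an electronic reaction energy in the gas phase; at neither level is a structure relaxed again: reactants and products stand as optimised at B3LYP-D3(BJ)/def2-SVP.

The reaction energies at B3LYP/def2-SVP are 0.1 kcal/mol (the 4-methoxyphenyl member) and -1.1 kcal/mol (the trifluoromethyl member); the two differ by 1.2 kcal/mol, with the trifluoromethyl member the lower.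

At B3LYP-D3(BJ)/def2-SVP the 4-methoxyphenyl member shows a reaction energy of 3.7 kcal/mol, the trifluoromethyl member one of 2.7 kcal/mol; neither is named as the lower, since 1.0 kcal/mol is too close to call.

The difference, the trifluoromethyl member's reaction energy less the 4-methoxyphenyl member's, is itself a reaction energy: that of a formal exchange, the trifluoromethyl member's reaction run forwards and the 4-methoxyphenyl member's run backwards.

The step from B3LYP/def2-SVP to B3LYP-D3(BJ)/def2-SVP changes the reaction energy of the 4-methoxyphenyl member by +3.6 kcal/mol and that of the trifluoromethyl member by +3.8 kcal/mol; the difference was -1.2 kcal/mol and becomes -1.0 kcal/mol: a change of 0.2 kcal/mol.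

In this class, where 387 pairs of 306 reactions are counted, a pair's difference changes by a median of 0.4 kcal/mol, against 4.5 kcal/mol for a reaction energy alone, both as sizes; in eight pairs out of ten the change is 0.9 kcal/mol or less; of 276 pairs with a lower member at B3LYP/def2-SVP, that member is still the lower at B3LYP-D3(BJ)/def2-SVP in 258, the other one in none, and the call is too close in 18; this pair is part of that count.

Looking ahead to the next pair of this class, no correction is applied: the difference at B3LYP/def2-SVP is taken over at B3LYP-D3(BJ)/def2-SVP, and eight times out of ten that misses by 0.9 kcal/mol or less; the lower member stays the lower in 258 of 276 pairs that can be ranked; one reaction energy alone shifts by 4.5 kcal/mol in the median, at least double the 0.4 kcal/mol of a difference; what is measured is the change of level, not the error of either level.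

For this pair the rule is off by 0.2 kcal/mol, a miss within the 0.9 kcal/mol that covers eight pairs in ten; at B3LYP/def2-SVP the lower reaction energy belongs to the trifluoromethyl member; at B3LYP-D3(BJ)/def2-SVP the call is too close.

How often such an estimate holds was counted on some computed cases of the class; for further cases it may hold less often.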